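The bonds to be made and broken carry their atom labels in the reaction as drawn, `C[N+:6]([C-:9](c1cccc(F)c1)[CH:5]=[CH2:2])=[CH2:3]>>C[N:6]1[C:9](c2cccc(F)c2)=[CH:5][CH2:2][CH2:3]1`.

The step drawn here, read from left to right, is a 1,5-electrocyclisation of a C-vinyl azomethine ylide.

What stands on the left? One open-chain molecule with two formal charges, a plus on N6 and a minus on C9. N6 is double-bonded to the methylene end C3, and C5 is double-bonded to the methylene end C2.

What stands on the right? One neutral molecule, a dihydropyrrole. It holds a five-membered ring of one nitrogen and four carbons.

Which bonds are new, and which are gone? C3-C2 forms and closes the ring, joining the two methylene ends of the reactant. No bond breaks outright. N6-C3 drops to a single bond, and C5-C2 drops to a single bond as well. C9-C5 rises to a double bond, which stands inside the ring of the product. Both formal charges are gone on the product side.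

What sits at the reacting atoms? C3 and C2 each carry two hydrogens in the reactant and no substituent. C5 bears one hydrogen. C9 bears a phenyl ring with a fluorine meta to the point of attachment, and N6 bears a methyl group.

Both reaction energies are differences between the reactant and the product, each at its lowest located minimum, product side less reactant side; in this class one molecule becomes another; a single level serves throughout, B3LYP-D3(BJ)/def2-SVP in the gas phase, for geometries and harmonic frequencies too.

The correction of this step is +2.1 kcal/mol: its reaction energy is -38.3 kcal/mol in electronic energy and -36.2 kcal/mol with zero-point energy.

Zero-point energy is what vibrations hold even at absolute zero; the number of molecules stays the same, so no free motion is traded for vibration: the correction comes from vibrations that have grown stiffer or softer.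

Over 14,077 computed steps of every class in which one molecule becomes another (up to 26 non-hydrogen atoms), the corrections centre on a median of 0.0 kcal/mol, with four in five between -0.9 kcal/mol and +1.8 kcal/mol; for any such step of a class not counted here the electronic reaction energy stands as the estimate; margin 1.8 kcal/mol.

Narrowed to this class (124 counted steps) the median correction is +2.1 kcal/mol and four in five fall between +1.8 kcal/mol and +2.5 kcal/mol; the step told here stands inside that range.

With the class known, add 2.1 kcal/mol to a further step's electronic reaction energy to get the one with zero-point energy, with a margin of 0.4 kcal/mol, as far as that range reaches from the median; neither margin says how accurate a reaction energy is at this level: each measures the spread of the correction.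

Here the rule by the count of molecules leaves -38.3 kcal/mol as it stands, and the calculation gives -36.2 kcal/mol: a gap of 2.1 kcal/mol, outside that rule's margin of 1.8 kcal/mol.

With the class's median, -38.3 kcal/mol plus 2.1 kcal/mol, the estimate for this step, -36.2 kcal/mol, meets the computed value to the tenth; on this step the class's rule is the closer of the two.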